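Which bonds have to be made and broken in `C/[N+:7]([O-:1])=[CH:2]/C#N.C/[CH:5]=[N:6]/C>>C[N:7]1[O:1][C@H:5](C)[N:6](C)[C@@H:2]1C#N`, and what stands on each side of this step?

The step drawn here, read from left to right, is a 1,3-dipolar cycloaddition of a nitrone to an imine.

Two new bonds have to be made, C2-N6 and O1-C5, and no bond is removed outright. C2-N7 drops to a single bond, and N6-C5 drops to a single bond. On the left stand two molecules. The nitrone has a methyl group on N7, which bears a formal positive charge, and O1 on the same nitrogen bears a formal negative charge. Its C2 carries one hydrogen and the cyano group. The imine has one hydrogen and a methyl group on C5, and a methyl group on N6. On the right stands a single molecule built on a saturated ring of five atoms, running N7, O1, C5, N6, C2 and closing back onto N7. Each of the two ring nitrogens now has three single bonds, one of them to its methyl group, and the formal charges of the left side are gone. C2 and C5 each bear four different groups, and both are drawn as stereocentres with a defined configuration.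

Reaction energies are differences between the separate, relaxed molecules of the two sides; the geometries come from B3LYP-D3(BJ)/def2-SVP and stay the same at both levels; electronic energies in the gas phase are used throughout. At B3LYP-D3(BJ)/def2-SVP this step's reaction energy is -18.1 kcal/mol; at ωB97M-V/def2-TZVP it is -24.0 kcal/mol; the shift is -5.9 kcal/mol. For this class (73 counted steps), the shift has its median at -2.9 kcal/mol; -5.4 kcal/mol to -1.5 kcal/mol holds eight of ten; among those counted, this step lies under that span. For a further step in this class, the reaction energy at ωB97M-V/def2-TZVP is estimated as the one at B3LYP-D3(BJ)/def2-SVP less 2.9 kcal/mol; the margin is 2.5 kcal/mol (how far the span above reaches from its median); the margin is on the shift between the two levels alone, not on how accurate either level is. This step by the rule: -18.1 kcal/mol less 2.9 kcal/mol comes to -21.0 kcal/mol; the value computed at ωB97M-V/def2-TZVP is -24.0 kcal/mol, a gap of 3.0 kcal/mol, outside the margin.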